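Look at the reaction as drawn and ask which groups sit on or next to the reacting atoms: `O=C[C:9]([CH:7]=[CH2:5])=[CH2:8].C1CC1[CH:1]=[S:4]>>O=C[C:9]1=[CH:7][CH2:5][C@@H:1](C2CC2)[S:4][CH2:8]1`. The step drawn here, read from left to right, is a hetero-Diels-Alder reaction of a diene with a thiocarbonyl compound. What do you find on the diene, `[CH2:5]=[CH:7][C:9](=[CH2:8])C=O`? Its four carbons run C5, C7, C9, C8. C5 and C8 are its two ends, each a methylene end with two hydrogens. C7 carries one hydrogen, and the formyl group sits on C9, right next to C8. And the partner, `[S:4]=[CH:1]C1CC1`? Here C1 is double-bonded to S4 and carries one hydrogen and a cyclopropyl group. Which bonds change? C5-C1 forms, joining one end of the diene to the carbon that bears the cyclopropyl group. C8-S4 forms, joining the other end to sulfur. C1-S4 drops to a single bond. C5-C7 and C9-C8 each drop to a single bond, and C7-C9 rises to a double bond. What is new in the product, `O=C[C:9]1=[CH:7][CH2:5][C@@H:1](C2CC2)[S:4][CH2:8]1`? It has a six-membered ring that holds sulfur, and C1 is now a stereocentre bearing the cyclopropyl group, one hydrogen, C5 and S4. In this class two molecules meet at the saddle point; its barriers here are measured from the separated molecules, at B3LYP-D3(BJ)/def2-SVP, gas phase, on that level's own geometries and harmonic frequencies. To the electronic barrier is added the change in zero-point energy, the energy that a molecule's vibrations keep even at absolute zero. This step's barrier is 3.3 kcal/mol in electronic energy and 4.6 kcal/mol with zero-point energy: a correction of +1.3 kcal/mol. 148 steps counted for the class: a median correction of +1.4 kcal/mol, four in five between +0.9 kcal/mol and +1.8 kcal/mol; this step's correction lies inside that range. On a further step of the class add 1.4 kcal/mol to the electronic barrier and keep a margin of 0.5 kcal/mol: that held in at least four of five counted steps. Checked on this step itself: 4.7 kcal/mol from the rule, 4.6 kcal/mol from the calculation, a distance of 0.1 kcal/mol, inside the margin.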